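`C/[C:6]([CH3:3])=[O+:8]/[O-:9]`

Two methyl groups sit on C6 of the carbonyl oxide `C[C:6]([CH3:3])=[O+:8][O-:9]`, and a double bond joins C6 to O8, which carries O9 at the end of the chain. The reaction with its named atoms is `C/[C:6]([CH3:3])=[O+:8]/[O-:9]>>C[C:6](=[CH2:3])[O:8][OH:9]`. The step drawn here, read from left to right, is a 1,4-shift of a hydrogen from the syn alkyl group of a carbonyl oxide to its end oxygen. O8 bears the formal positive charge and O9 the formal negative charge. The methyl group of C3 stands syn to O9 as drawn, and H3 is one of its three hydrogens. H3 passes from C3 to O9: the H3-C3 bond breaks and the H3-O9 bond forms. C3-C6 rises to a double bond, and C6-O8 drops to a single bond. The product `[CH2:3]=[C:6](C)[O:8][OH:9]` is a neutral hydroperoxide, in which C6 carries the methylene end C3, the remaining methyl group and O8, and the former H3 sits on the end oxygen O9. Barriers are told in electronic energy, at B3LYP-D3(BJ)/def2-SVP; barriers are heights above the reactant at its lowest located minimum; a solvent model enters by single points alone, on the geometries optimised in the gas phase. This step has a barrier of 16.2 kcal/mol in the gas phase and one of 17.8 kcal/mol in a conductor-like polarizable continuum model of toluene: a change of +1.6 kcal/mol. Among the steps counted for the class, 62 in all, the same change of medium shifts the barrier by +1.0 kcal/mol in the median, and by +0.5 kcal/mol to +1.6 kcal/mol in eight of ten; this step, itself counted, lies at the upper edge of that span. If a further step of this class is in question, the class's rule gives that step's barrier in the conductor-like model of toluene as the one in the gas phase plus 1.0 kcal/mol; the margin on that is 0.6 kcal/mol (so far does the span reach from its median); the margin speaks of the shift alone and leaves open whether the continuum model is right; with 0.6 kcal/mol of margin on 1.0 kcal/mol, eight cases of ten share the sign of the shift, while its size runs from +0.5 kcal/mol to +1.6 kcal/mol. This step's barrier by the rule is 16.2 kcal/mol plus 1.0 kcal/mol, which is 17.2 kcal/mol; the barrier computed in the conductor-like model of toluene is 17.8 kcal/mol; the two lie 0.6 kcal/mol apart, inside the margin; with nothing added the gap would be 1.6 kcal/mol.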